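Drawn as `CCOc1cccc[c:9]1[N+:6]#[C-:1]>>CCOc1cccc[c:9]1[C:1]#[N:6]`, the reactant has an isocyano group on ring carbon C9, attached through N6 with C1 at its free end, and an ethoxy group on the ring carbon next to C9. As drawn, from left to right, this step is a rearrangement of an isocyanide to a nitrile. Each side is one neutral molecule: on the left the aryl isocyanide `[C-:1]#[N+:6][c:9]1ccccc1OCC`, on the right its isomer, the aryl nitrile `CCOc1cccc[c:9]1[C:1]#[N:6]`. The left side carries formal charges, plus on N6 and minus on C1, and these cancel; the right side is drawn with none. C9-C1 is the new bond on the product side, tying the ring to C1, the atom that had no ring contact on the left. C9-N6 is lost, and with it the ring's link to N6. On the left N6 stands between C9 and C1; on the right C1 stands between C9 and N6, and N6 is the free end of the group. The atom held by C9 is the formally positive N6 on the left and the uncharged C1 on the right. Nothing else is drawn at C9: no reagent, no second molecule. Both reaction energies are taken between the reactant and the product, each at its lowest located minimum, the reactant side's energy being taken off the product side's; energies, geometries and harmonic frequencies alike come from B3LYP-D3(BJ)/def2-SVP, gas phase; the class is one in which one molecule becomes another; 298.15 K, every species an ideal gas at 1 atm. This step has an electronic reaction energy of -20.5 kcal/mol; in free energy it stands at -20.0 kcal/mol: a correction of +0.5 kcal/mol. By itself the entropy term is +0.2 kcal/mol: no molecule is gained or lost, so little free motion is traded for vibration or back; the remaining +0.3 kcal/mol of the correction comes from zero-point energy and thermal enthalpy. Whatever the class, over 14,077 computed steps in which one molecule becomes another, the largest with 26 non-hydrogen atoms, the median of the corrections is 0.0 kcal/mol and four in five fall between -1.7 kcal/mol and +2.8 kcal/mol; where no class is known, nothing is added to the electronic reaction energy; keep a margin of 2.8 kcal/mol. In this class by itself 192 steps are counted: a median correction of +0.4 kcal/mol, with four in five from +0.1 kcal/mol to +0.5 kcal/mol; this step lies at the upper end of that range. The class's rule gives a further step's reaction energy in free energy as its electronic reaction energy plus 0.4 kcal/mol, give or take 0.3 kcal/mol (how far that range reaches from its median); both margins are on the correction between the two kinds of energy, neither on the level's own error. Here the rule by the count of molecules leaves -20.5 kcal/mol as it stands, and the calculation gives -20.0 kcal/mol: a gap of 0.5 kcal/mol, inside that rule's margin of 2.8 kcal/mol. By the class's rule the estimate is -20.5 kcal/mol plus 0.4 kcal/mol, or -20.1 kcal/mol: a gap of 0.1 kcal/mol to the computed -20.0 kcal/mol, inside that rule's margin of 0.3 kcal/mol; the nearer estimate is the class's.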